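I start where the forecaster started. The forecaster thought of a bimolecular elimination as soon as it saw an anion beside a fluoroalkane. Let me lay out the atoms myself. The reaction is `O[O-:1].[CH3:5][CH2:9][F:4]>>O[OH:1].[CH2:5]=[CH2:9].[F-:4]`. Partner A is `[O-:1]O`, which bears O1, and partner B is `[CH3:5][CH2:9][F:4]`, which bears F4, C5, H5 and C9. O1 carries the formal negative charge. H5 sits on C5, and F4 sits on the neighbouring C9. The bond O1-H5 forms. The bond H5-C5 breaks. The bond C9-F4 breaks. The product side shows ethene, a fluoride ion and a neutral peroxide.

Now the forecaster's reasoning, step by step. The forecaster judged fluoride to be a poor leaving group. It reasoned that the ion would resist departure until negative charge had gathered on the adjacent carbon. The forecaster concluded that the proton should be well on its way to oxygen at the saddle point, with an oxygen-hydrogen distance expected somewhat beyond that of a finished bond. The carbon-fluorine bond was expected to be stretched only moderately. With one change advanced and the other held back, the forecaster pictured a transition state roughly midway between the two sides. On the barrier, the forecaster argued that the polar continuum would stabilise the separated anion more than the diffuse transition state. The forecaster inferred that the climb from the separated molecules should stand above its gas-phase value. It thought the plain ethyl framework and the fluoride would add to the cost.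

I move on to the geometry of the anti saddle point. The proton comes up for inspection. The optimised structure has an O1-H5 distance of 1.15 Å at the transition state, beside an H5-C5 distance of 1.53 Å. On that oxygen-hydrogen contact: the forecast of 1.20 Å for O1-H5 was 0.05 Å too long, which counts as a hit. I commit to that and go to the leaving group. At the start I find a C9-F4 distance of 1.42 Å at the reactant end of the path. At the top of the path the calculation shows a C9-F4 distance of 1.73 Å at the transition state. The forecast of 1.70 Å for C9-F4 was 0.03 Å too short, which counts as a hit.

How straight is the arrangement? The proton travels along an angle O1-H5-C5 of 177° at the transition state, and the backbone shows an angle H5-C5-C9-F4 of -179° at the transition state.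

Next question: how far have the bonds come? A convention is needed here: the bond orders are of Wiberg's kind, in the IAO basis and the charges are IAO charges, at B3LYP-D3(BJ)/ma-def2-SVP (no p functions on hydrogen). For the proton's new bond, O1-H5 stands at 63% of its change in bond order at the transition state. For its old one, H5-C5 stands at 64% of its change in bond order. For the leaving group, C9-F4 stands at 44% of its change in bond order. Over all of them, on average the three forming and breaking bonds stand at 57% of their change in bond order. As to where the saddle point lies, the blind forecast that the transition state would be central holds: this is a central transition state.

The height remains. Another convention: the level is ωB97M-V/def2-TZVP//B3LYP-D3(BJ)/ma-def2-SVP (no p functions on hydrogen) in a conductor-like polarizable continuum model of acetonitrile and the energies are given in electronic energy, unless something else is named; a barrier is counted from the separated molecules; the geometries were optimised in that medium too. What does the medium do? By the computed shift, going from the gas phase to a conductor-like polarizable continuum model of acetonitrile at B3LYP-D3(BJ)/ma-def2-SVP (no p functions on hydrogen), both on the geometries optimised in a conductor-like polarizable continuum model of acetonitrile, in electronic energy, raises the barrier, counted from the separated molecules, by 23.2 kcal/mol. Then the climb itself, which comes out as a 17.7 kcal/mol barrier in electronic energy above the separated molecules at ωB97M-V/def2-TZVP//B3LYP-D3(BJ)/ma-def2-SVP (no p functions on hydrogen) in a conductor-like polarizable continuum model of acetonitrile. Against that number, the blind forecast of 26.0 kcal/mol for the barrier in electronic energy above the separated molecules at ωB97M-V/def2-TZVP//B3LYP-D3(BJ)/ma-def2-SVP (no p functions on hydrogen) in a conductor-like polarizable continuum model of acetonitrile was 8.3 kcal/mol too high.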